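Groups first, read off `COC(=O)[C:1](C(=O)OC)=[N+:3]=[N-:2].c1coc([C:7]#[CH:9])n1>>COC(=O)[C:1]1(C(=O)OC)[N:3]=[N:2][C:7](c2ncco2)=[CH:9]1`: C1 carries two methyl ester groups and the diazo nitrogens N3 and N2, C7 carries the oxazole ring through the ring carbon between oxygen and nitrogen, and C9 at the alkyne end carries one hydrogen. As drawn, from left to right, this step is a 1,3-dipolar cycloaddition of a diazo compound to an alkyne. Two bonds form: C1-C9 joins the ester-bearing carbon to the hydrogen-bearing alkyne end, and N2-C7 joins the outer nitrogen to the oxazole-bearing carbon. C1-N3 drops to a single bond, and C9-C7 drops to a double bond.

The saddle point and the minima on both sides were optimised at B3LYP-D3(BJ)/def2-SVP, and at the saddle point the reacting atoms form a ring of five atoms. Every other level below is a single point on those geometries. Open questions for later me: how high is the barrier at the geometry's own level, how large is the reaction energy, what does the dispersion term do, and how far do these numbers differ from level to level?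

The setting, unless another is named: electronic energy, B3LYP-D3(BJ)/def2-SVP, the gas phase, with a barrier measured from the separated molecules. For the climb itself, the calculation finds a barrier that comes to 15.8 kcal/mol in electronic energy above the separated molecules at B3LYP-D3(BJ)/def2-SVP in the gas phase. The whole step comes with a -41.5 kcal/mol reaction energy in electronic energy between the separate, relaxed molecules of the two sides at B3LYP-D3(BJ)/def2-SVP in the gas phase.

Now the other levels one by one. The first of them carries a barrier that comes to 23.0 kcal/mol in electronic energy above the separated molecules at B3LYP/def2-SVP//B3LYP-D3(BJ)/def2-SVP in the gas phase. Across the whole step it has a -34.5 kcal/mol reaction energy in electronic energy between the separate, relaxed molecules of the two sides at B3LYP/def2-SVP//B3LYP-D3(BJ)/def2-SVP in the gas phase. As for the dispersion term, at B3LYP-D3(BJ)/def2-SVP, in electronic energy, the D3(BJ) dispersion term lowers the barrier, counted from the separated molecules, by 7.2 kcal/mol.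

Next come two levels that share a functional and differ in basis set. The first of them carries a barrier that comes to 17.7 kcal/mol in electronic energy above the separated molecules at M06-2X/6-31G(d)//B3LYP-D3(BJ)/def2-SVP in the gas phase. Its figure for the whole step is a -46.7 kcal/mol reaction energy in electronic energy between the separate, relaxed molecules of the two sides at M06-2X/6-31G(d)//B3LYP-D3(BJ)/def2-SVP in the gas phase. As a shift, going from B3LYP-D3(BJ)/def2-SVP to M06-2X/6-31G(d)//B3LYP-D3(BJ)/def2-SVP, in electronic energy in the gas phase, raises the barrier, counted from the separated molecules, by 1.9 kcal/mol. The second carries a barrier that comes to 21.6 kcal/mol in electronic energy above the separated molecules at M06-2X/def2-TZVP//B3LYP-D3(BJ)/def2-SVP in the gas phase. Its whole step stands at a -39.0 kcal/mol reaction energy in electronic energy between the separate, relaxed molecules of the two sides at M06-2X/def2-TZVP//B3LYP-D3(BJ)/def2-SVP in the gas phase. Written as a shift, going from B3LYP-D3(BJ)/def2-SVP to M06-2X/def2-TZVP//B3LYP-D3(BJ)/def2-SVP, in electronic energy in the gas phase, raises the barrier, counted from the separated molecules, by 5.8 kcal/mol.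

The last pair also shares a functional and differs in basis set. The first of these has a barrier that comes to 20.2 kcal/mol in electronic energy above the separated molecules at ωB97X-D/6-311+G(d,p)//B3LYP-D3(BJ)/def2-SVP in the gas phase. For the whole step it has a -44.6 kcal/mol reaction energy in electronic energy between the separate, relaxed molecules of the two sides at ωB97X-D/6-311+G(d,p)//B3LYP-D3(BJ)/def2-SVP in the gas phase. In shift form, going from B3LYP-D3(BJ)/def2-SVP to ωB97X-D/6-311+G(d,p)//B3LYP-D3(BJ)/def2-SVP, in electronic energy in the gas phase, raises the barrier, counted from the separated molecules, by 4.4 kcal/mol. The second has a barrier that comes to 21.9 kcal/mol in electronic energy above the separated molecules at ωB97X-D/def2-TZVP//B3LYP-D3(BJ)/def2-SVP in the gas phase. Its whole step comes with a -42.5 kcal/mol reaction energy in electronic energy between the separate, relaxed molecules of the two sides at ωB97X-D/def2-TZVP//B3LYP-D3(BJ)/def2-SVP in the gas phase. And the shift for this pair's second member: going from B3LYP-D3(BJ)/def2-SVP to ωB97X-D/def2-TZVP//B3LYP-D3(BJ)/def2-SVP, in electronic energy in the gas phase, raises the barrier, counted from the separated molecules, by 6.1 kcal/mol.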